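What could the forecaster see, and what not? It could see the two drawn structures, the reactant `C[C:6]1=[N:4][C@H]1C[CH:5]=O` and the product `C[C@:6]12[C@H](C[C:5]1=O)[NH:4]2`, together with the bonds that change. It saw no distance, no energy and no bond order from any calculation.

What do the drawings alone say? In the reactant H5 is bonded to the aldehyde carbon C5, and C6 carries a methyl group and a double bond to N4 inside a three-membered ring. In the product C5-H5 is lost, N4-H5 is a new bond, and C6-C5 is a new bond that closes a four-membered ring onto the three-membered one. The reacting atoms C5, H5, N4 and C6 form a ring of four atoms at the transition state.

How did the reasoning go from there? The forecaster reasoned that a four-membered arrangement would keep the hydrogen off a straight line between the carbon it leaves and the nitrogen it joins. It reasoned that the new carbon-carbon bond would have to be bent, since it closes a small ring onto another small ring. The forecaster judged that the aldehyde hydrogen should have little acidity and the ring nitrogen little basicity, so that polar help should be slight. The forecaster concluded that these points would make the climb a costly one. The forecaster thought that the weak polar roles and a shared hydrogen should give a balanced transition state. It expected the carbon-carbon distance to lie between a loose contact and a full bond, and it expected the bond from nitrogen to hydrogen to be partly made.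

What must be known before any of this can be weighed? The geometry at the saddle point comes before anything else. The calculation gives 1.27 Å for C5-H5 and 1.57 Å for N4-H5 and 1.78 Å for C6-C5 at the transition state. For reference, the calculation puts C5-H5 measuring 1.12 Å in the reactant as the data set optimised it. On the other side it has N4-H5 measuring 1.03 Å in the product as the data set optimised it and C6-C5 measuring 1.51 Å.

Distances alone leave open how much bonding each contact carries. A convention is needed: the charges are IAO charges and the bond orders are of Wiberg's kind, in the IAO basis, at B3LYP-D3(BJ)/def2-SVP on the data set's geometries. The calculation then finds C5-H5 with a bond order of 0.56 at the transition state, N4-H5 with a bond order of 0.29 and C6-C5 with a bond order of 0.61. The fourth side of the ring of reacting atoms appears as C6-N4 with a bond order of 1.14. On the shares of change: C6-C5 has made 63% of its change in bond order, and N4-H5 has made 31% of its change in bond order. For the bond that breaks, C5-H5 has made 38% of its change in bond order. Over the set, on average the three forming and breaking bonds stand at 44% of their change in bond order.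

How high is the saddle point? A convention is needed here as well: unless something else is named, an energy here is an electronic energy with zero-point energy at B97-D3/def2-mSVP in the gas phase, and a barrier is counted from the reactant as the data set optimised it. The data set of Grambow, Pattanaik and Green gives the geometries and the energies at B97-D3/def2-mSVP; ours, on these geometries, are the bond orders, the charges and any energy named at B3LYP-D3(BJ)/def2-SVP; for the saddle point the set checked that the motion of the imaginary mode fits the bonds that change, and it reports no path followed down from it. The data set lists this step in the opposite direction: the side told here as the reactant is the one that it lists as the product, and the barrier told here is counted from the data set's own energies of the saddle point and of that side. The calculation gives a barrier in electronic energy with zero-point energy at B97-D3/def2-mSVP in the gas phase (above the reactant as the data set optimised it) that comes to 70.0 kcal/mol. Between the two sides it gives a -1.0 kcal/mol reaction energy in electronic energy with zero-point energy at B97-D3/def2-mSVP in the gas phase (between the two sides as the data set optimised them). The way back has a reverse barrier in electronic energy with zero-point energy at B97-D3/def2-mSVP in the gas phase (above the product as the data set optimised it) that comes to 71.0 kcal/mol.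

Now the items one by one. On the barrier: the blind forecast of 52.0 kcal/mol for the barrier in electronic energy with zero-point energy at B97-D3/def2-mSVP in the gas phase (above the reactant as the data set optimised it) lies 18.0 kcal/mol under the calculated value. On the bond from nitrogen to hydrogen: the blind forecast of 1.40 Å for N4-H5 at the transition state is 0.17 Å shorter than the calculated value. On the carbon-carbon bond: the forecast of 2.05 Å for C6-C5 is 0.27 Å longer than the calculated value. On the position of the saddle point: the blind forecast that the transition state would be central holds: this is a central transition state.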